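The bonds at issue in `CC(=O)OC[C:3](=[CH2:6])[CH2:8][O:5][S@@:2](C)=O>>CC(=O)OC[C:3]([CH2:6][S@:2](C)(=O)=[O:5])=[CH2:8]` are C6-S2, which forms, and C8-O5, which breaks. As drawn, from left to right, this step is a [2,3] rearrangement of an allyl sulfinate to an allyl sulfone.

The molecule on the left is the allyl sulfinate. Its central carbon, C3, is joined by a double bond to C6, an unsubstituted terminal methylene, and by a single bond to C8, a methylene carbon that bears O5. O5 links C8 to S2, which has three neighbours: O5, a methyl group and an unlabelled oxygen atom joined to it by a double bond. The remaining substituent on C3 is a methylene group that bears an acetate ester through the ester's single-bonded oxygen. The molecule on the right is the allyl sulfone. Here S2 has four neighbours: C6, the methyl carbon, O5 and the unlabelled oxygen. C3-C6 drops to a single bond, and C3-C8 rises to a double bond, which makes C8 the terminal methylene of the product. O5-S2 rises to a double bond, and O5 is a terminal oxygen atom on S2.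

Only the level of the energy changes: the geometries are those of B3LYP-D3(BJ)/def2-SVP; reaction energies are differences between the reactant and the product, each at its lowest located minimum; the comparison is of electronic energies in the gas phase. From M06-2X/def2-TZVP to ωB97M-V/def2-TZVP this step's reaction energy goes from -10.5 kcal/mol to -12.4 kcal/mol, a shift of -1.9 kcal/mol. Within the class, over 97 counted steps, the median shift is -2.1 kcal/mol and eight of ten fall between -2.4 kcal/mol and -1.8 kcal/mol; this step is among those counted and lies inside that span. For a further step of this class, its reaction energy at M06-2X/def2-TZVP less 2.1 kcal/mol stands for the one at ωB97M-V/def2-TZVP, allowing 0.3 kcal/mol, as far as that span reaches from the median; the margin is on the shift between the two levels alone, not on how accurate either level is. Worked on this step, -10.5 kcal/mol less 2.1 kcal/mol makes -12.6 kcal/mol; the calculation at ωB97M-V/def2-TZVP has -12.4 kcal/mol; the difference, 0.2 kcal/mol, is inside the margin.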